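`O=c1o[cH:9][cH:8][cH:4][cH:2]1.C1CC1[CH:7]=[CH2:1]>>O=C1O[C@@H:9]2[CH:8]=[CH:4][C@H:2]1[C@@H:7](C1CC1)[CH2:1]2`

`O=c1o[cH:9][cH:8][cH:4][cH:2]1.Cc1ccc([CH:7]=[CH2:1])cc1>>Cc1ccc([C@H:7]2[C@@H:2]3C(=O)O[C@@H:9]([CH:8]=[CH:4]3)[CH2:1]2)cc1`

One class holds both reactions shown: taken from left to right as drawn, either one is a Diels-Alder reaction of a 2-pyrone with an alkene.

Same in both: the left-hand side holds the pyrone, a ring with a ring oxygen and a carbonyl carbon next to it. Its other ring carbons run C2, C4, C8, C9, with C2 bonded to the carbonyl carbon and C9 to the ring oxygen. Its partner is an alkene with a double bond between C7 and C1: C1 is the methylene end, and C7 carries the group. The right-hand side of each reaction is one bicyclic molecule. Two bonds form, C2-C7 and C9-C1. They close a new six-membered carbon ring through C2, C4, C8, C9, C1 and C7, and the carbonyl carbon and ring oxygen now bridge C2 and C9. Nothing breaks outright as drawn. C7-C1 drops to a single bond. C2-C4 drops to a single bond, C8-C9 drops to a single bond, and C4-C8 rises to a double bond.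

The one thing changed is the group on C7: a cyclopropyl group in the cyclopropyl member, a 4-methylphenyl group in the 4-methylphenyl member. Each is joined to C7 through one of its ring carbons. On the left-hand side it stands on an alkene carbon, on the right-hand side on the same atom as a ring carbon bonded to C2 and C1, so on both sides it stands directly on an atom whose bonds change. The methyl of the 4-methylphenyl group stands on the benzene ring, opposite the carbon bonded to C7.

One definition serves both members: right-hand side less left-hand side, taken between the separate, relaxed molecules of the two sides; which member has the lower, that is the more negative, reaction energy is said only for differences above 1.0 kcal/mol; in the solvent model no structure is relaxed again: reactants and products stand as optimised in the gas phase; what is compared throughout is the electronic reaction energy at B3LYP-D3(BJ)/def2-SVP.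

For the reaction energy in the gas phase the calculation returns -25.6 kcal/mol for the cyclopropyl member and -23.3 kcal/mol for the 4-methylphenyl member: the cyclopropyl member is lower in reaction energy by 2.3 kcal/mol.

In a conductor-like polarizable continuum model of toluene the cyclopropyl member shows a reaction energy of -25.1 kcal/mol, the 4-methylphenyl member one of -22.8 kcal/mol; the cyclopropyl member's reaction energy is the lower of the two, by 2.3 kcal/mol.

The difference, the 4-methylphenyl member's reaction energy less the cyclopropyl member's, is what a formal exchange would cost or give: the 4-methylphenyl member's reaction forwards together with the cyclopropyl member's backwards.

Putting the conductor-like model of toluene in place of the gas phase shifts the cyclopropyl member's reaction energy by +0.5 kcal/mol and the 4-methylphenyl member's by +0.5 kcal/mol; the difference is +2.3 kcal/mol both times: unchanged to the tenth.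

For this class the count runs over 168 pairs, which draw on 123 reactions: 0.2 kcal/mol is the median size of a difference's change, 0.5 kcal/mol that of a reaction energy's shift; in eight pairs out of ten the change is 0.4 kcal/mol or less; of 118 pairs with a lower member in the gas phase, that member is still the lower in the conductor-like model of toluene in 115, the other one in none, and the call is too close in 3; this pair is one of the pairs counted for the class.

If a pair is a new one of this class, the difference in the gas phase is kept as the estimate in the conductor-like model of toluene, with 0.4 kcal/mol either way covering eight cases out of ten; the lower member stays the lower in 115 of 118 pairs that can be ranked; a difference changes by 0.2 kcal/mol in the median, a reaction energy on its own shifts by 0.5 kcal/mol: at least twice as much; whether the continuum model is right in itself, these counts do not say.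

In this pair the difference is the same to the tenth at both settings, within the rule's 0.4 kcal/mol; and the cyclopropyl member keeps the lower reaction energy from the gas phase to the conductor-like model of toluene.

How often such an estimate holds was counted on some computed cases of the class; for further cases it may hold less often.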